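Let us put the step on the board: `C[Si](C)(C)[N:6]=[N+:3]=[N-:4].C[C:1]#[C:8]c1ccoc1>>C[Si](C)(C)[n:6]1[n:3][n:4][c:1](C)[c:8]1-c1ccoc1`. The trimethylsilyl group sits on N6, at one end of the azide chain, and N4 at the other end carries nothing. On the alkyne, C1 bears a methyl group and C8 bears a furan ring. Two bonds must form, N6-C8 and N4-C1. They close a ring of five atoms: N6, N3, N4, C1 and C8.

As drawn, from left to right, this step is a 1,3-dipolar cycloaddition of an azide to an alkyne.

What could we say from these drawings alone? The forecaster reasoned that neither group on the alkyne would be strongly electron-withdrawing. The forecaster thought that the alkyne would then be an unactivated partner. The forecaster reasoned that two substituents on the alkyne should raise the barrier somewhat. The forecaster assumed that this azide would behave like a typical alkyl azide. From the structures one would expect a barrier of ordinary height for an unactivated pair. The forecaster reasoned that two pi bonds would be traded for two sigma bonds, and that the new ring would bring its own stabilisation. From that one would expect a strongly downhill reaction.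

Now we need numbers, and with them a convention: energies are given in electronic energy at ωB97M-V/def2-TZVP//B3LYP-D3(BJ)/def2-SVP in the gas phase and a barrier is counted from the separated molecules, unless something else is named. The calculation gives a 23.1 kcal/mol barrier at ωB97M-V/def2-TZVP//B3LYP-D3(BJ)/def2-SVP in the gas phase, in electronic energy, above the separated molecules. On the height of the climb, the blind forecast of 25.0 kcal/mol for the barrier in electronic energy above the separated molecules at ωB97M-V/def2-TZVP//B3LYP-D3(BJ)/def2-SVP in the gas phase was 1.9 kcal/mol too high, which counts as a hit.

But which energy do we mean? Let us go through the kinds one at a time. First comes a 23.7 kcal/mol barrier at ωB97M-V/def2-TZVP//B3LYP-D3(BJ)/def2-SVP in the gas phase, in electronic energy with zero-point energy, above the separated molecules. Next we write a 23.3 kcal/mol barrier at ωB97M-V/def2-TZVP//B3LYP-D3(BJ)/def2-SVP in the gas phase, in enthalpy, above the separated molecules. Free energy brings us to a 38.5 kcal/mol barrier at ωB97M-V/def2-TZVP//B3LYP-D3(BJ)/def2-SVP in the gas phase, in free energy (harmonic, 1 atm), above the separated molecules.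

The treatment of low modes after Grimme places each vibration's entropy between that of a harmonic oscillator and that of a free rotor, closer to the rotor the softer the vibration, while zero-point energy and enthalpy stay harmonic. With that treatment we write down a 38.5 kcal/mol barrier at ωB97M-V/def2-TZVP//B3LYP-D3(BJ)/def2-SVP in the gas phase, in free energy (low modes after Grimme, 1 atm), above the separated molecules.

The standard state is the last entry in this column. Here we have a 36.6 kcal/mol barrier at ωB97M-V/def2-TZVP//B3LYP-D3(BJ)/def2-SVP in the gas phase, in free energy (harmonic, 1 M), above the separated molecules. Beside it stands a 36.6 kcal/mol barrier at ωB97M-V/def2-TZVP//B3LYP-D3(BJ)/def2-SVP in the gas phase, in free energy (low modes after Grimme, 1 M), above the separated molecules.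

From where do we count? Now we move our zero and find a 29.0 kcal/mol barrier at ωB97M-V/def2-TZVP//B3LYP-D3(BJ)/def2-SVP in the gas phase, in electronic energy, above the complex of the two partners. On this zero we also note a 30.1 kcal/mol barrier at ωB97M-V/def2-TZVP//B3LYP-D3(BJ)/def2-SVP in the gas phase, in free energy (low modes after Grimme, 1 atm), above the complex of the two partners. The distance between the two zeros is the next thing to look at.

Counted from the complex of the two partners the barrier in electronic energy at B3LYP-D3(BJ)/def2-SVP in the gas phase is 8.5 kcal/mol higher than counted from the separated molecules. Keep basis-set superposition in mind: with a double-zeta basis, partners that sit close use each other's basis functions, so the complex and the saddle point both come out a few kcal/mol too low relative to the separated molecules.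

Now to where the step leads, the product `Cc1nnn([Si](C)(C)C)c1-c1ccoc1`. The calculation finds a reaction energy of -58.9 kcal/mol at ωB97M-V/def2-TZVP//B3LYP-D3(BJ)/def2-SVP in the gas phase, in electronic energy, between the minima at the two ends of the path. We also have a reaction energy of -55.2 kcal/mol at B3LYP-D3(BJ)/def2-SVP in the gas phase, in electronic energy, between the minima at the two ends of the path. Our last entry is a reaction energy of -64.9 kcal/mol at ωB97M-V/def2-TZVP//B3LYP-D3(BJ)/def2-SVP in the gas phase, in electronic energy, between the separate, relaxed molecules of the two sides. The blind forecast of -58.0 kcal/mol for the reaction energy in electronic energy between the separate, relaxed molecules of the two sides at ωB97M-V/def2-TZVP//B3LYP-D3(BJ)/def2-SVP in the gas phase was 6.9 kcal/mol too high.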